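Drawn side by side, the two reactions differ at one atom. The cyclopropyl member starts from the nitrile oxide `[O-:4][N+:5]#[C:9]C1CC1`, with a cyclopropyl ring on C9. The 4-methoxyphenyl member starts from `COc1ccc(C#[N+][O-])cc1`, with a 4-methoxyphenyl ring on that same carbon. The partner in both is methoxyacetylene, `[CH:6]#[C:7]OC`, whose methoxy group sits on C7 while C6 carries a hydrogen. For the cyclopropyl member the reaction reads `C1CC1[C:9]#[N+:5][O-:4].CO[C:7]#[CH:6]>>CO[c:7]1[c:9](C2CC2)[n:5][o:4][cH:6]1`. Two new bonds form, C9-C7 and O4-C6. The products, `COc1conc1C1CC1` and `COc1ccc(-c2nocc2OC)cc1`, are five-membered isoxazoles. The varied group therefore sits directly on an atom that gains a bond.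

From the structures the forecaster expected the alkyne to act as an electron-rich partner. It reasoned that the interaction would depend on how low the empty orbital of the dipole lay. The forecaster thought that an aryl ring on C9 would lower that orbital by conjugation. It reasoned that a cyclopropyl group would leave the dipole less electrophilic. The forecaster also expected some of the conjugation in the aryl product to be felt as the new bonds formed. The forecaster assumed that bending the conjugated dipole would cost the aryl member some distortion, but it judged the electronic effects the stronger. It concluded that the 4-methoxyphenyl member would have the lower barrier, and it guessed a figure for the gap.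

The level is ωB97M-V/def2-TZVP//B3LYP-D3(BJ)/def2-SVP in the gas phase, the energies are given in electronic energy and a barrier is counted from the separated molecules, unless something else is named. On the direction of the effect, the blind forecast that the 4-methoxyphenyl member would have the lower barrier does not hold: the barrier in electronic energy above the separated molecules at ωB97M-V/def2-TZVP//B3LYP-D3(BJ)/def2-SVP in the gas phase for the 4-methoxyphenyl member, 16.1 kcal/mol, is higher than that for the cyclopropyl member, 15.0 kcal/mol. The blind forecast of 1.5 kcal/mol for the gap by which the 4-methoxyphenyl member would lie below the other, both barriers taken in electronic energy above the separated molecules at ωB97M-V/def2-TZVP//B3LYP-D3(BJ)/def2-SVP in the gas phase, came out 2.6 kcal/mol too large. In the calculation, the barrier in electronic energy above the separated molecules at ωB97M-V/def2-TZVP//B3LYP-D3(BJ)/def2-SVP in the gas phase of the cyclopropyl member lies 1.1 kcal/mol below that of the 4-methoxyphenyl member.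

The transition states come next, and bond orders are Wiberg bond orders in the IAO basis, at B3LYP-D3(BJ)/def2-SVP. The bond at the carbon bearing the varied group is C9-C7, and the oxygen end of the dipole supplies O4-C6. The cyclopropyl member shows 2.20 Å for C9-C7 and 2.39 Å for O4-C6 at the transition state of the cyclopropyl member, and the 4-methoxyphenyl member shows 2.22 Å for C9-C7 and 2.33 Å for O4-C6 at the transition state of the 4-methoxyphenyl member. Taking the oxygen end alone, O4-C6 at the transition state of the cyclopropyl member, 2.39 Å, is longer than that bond at the transition state of the 4-methoxyphenyl member, 2.33 Å. The two members are about the same in the C9-C7 distance, the share of its change in bond order that C9-C7 has made and the share of its change in bond order that O4-C6 has made, all at the transition state. As for the position along the path, the transition state is early in both members.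

The step ends at the isoxazoles, where the reaction energy in electronic energy between the separate, relaxed molecules of the two sides at ωB97M-V/def2-TZVP//B3LYP-D3(BJ)/def2-SVP in the gas phase for the 4-methoxyphenyl member, -86.5 kcal/mol, is higher than that for the cyclopropyl member, -87.6 kcal/mol. The barrier in electronic energy above the separated molecules at B3LYP-D3(BJ)/def2-SVP in the gas phase for the 4-methoxyphenyl member, 11.7 kcal/mol, and that for the cyclopropyl member, 10.8 kcal/mol, are about the same.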